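Look at `[CH2:3]=[S+:1][O-:9].C[C:2](C)=[CH:4]C(F)F>>C[C:2]1(C)[CH2:3][S:1][O:9][C@@H:4]1C(F)F` and start with the bonds to be made and broken. Two bonds form: C3-C2 and O9-C4. As drawn, no bond breaks outright. C3-S1 drops to a single bond, and C2-C4 drops to a single bond. S1-O9 is drawn as a single bond on both sides of the arrow.

What do you have on the left? One partner is a chain of three heavy atoms: the methylene carbon C3, double-bonded to S1, and S1 singly bonded to O9. S1 is drawn with a positive formal charge and O9 with a negative one. The other partner is an alkene, with C2 double-bonded to C4. C2 carries two methyl groups; C4 carries one hydrogen and a difluoromethyl group.

Which end of the chain goes to which carbon? Read it off the product: C3, the methylene end, joins C2, the carbon with the two methyl groups, and O9 joins C4, the carbon with the difluoromethyl group. What does that make? Follow the ring round in `C[C:2]1(C)[CH2:3][S:1][O:9][C@@H:4]1C(F)F`: C2, C3, S1, O9, C4 and back to C2. You have a five-membered ring with sulfur and oxygen as neighbours. C2 is now bonded to four carbons: the two methyl carbons, C3 and C4. C4 is bonded to O9, C2, the difluoromethyl carbon and a hydrogen, and the product is drawn with a defined configuration at that centre. S1 has two neighbours, C3 and O9, and the drawn product bears no formal charges. Both ends of the chain, C3 and O9, are taken up by the two alkene carbons in the same step. At the saddle point the reacting atoms form a ring of five atoms, and the shape is exo.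

How high is that saddle point?

Each number in a solvent rests on single points at the gas-phase geometries, in electronic energy at B3LYP-D3(BJ)/def2-SVP, and is set against the gas phase; the barrier is counted from the complex of the two partners; up to 0.5 kcal/mol counts as about the same. The calculation gives a barrier of 18.5 kcal/mol in the gas phase. Acetonitrile raises the barrier by 0.5 kcal/mol in the conductor-like model and lowers it by 0.7 kcal/mol in SMD: the first counts as about the same as in the gas phase. Toluene raises the barrier by 0.3 kcal/mol in the conductor-like model and lowers it by 0.5 kcal/mol in SMD: both count as about the same as in the gas phase. Between the two solvents in the conductor-like model the barrier differs by 0.2 kcal/mol, which counts as about the same. By charge is meant the IAO charge. The labelled atoms are C2, C3, C4, S1 and O9 as drawn, and at them C3-C2 and O9-C4 form, and C3-S1 and C2-C4 each drop to a single bond. Signs aside, the labelled atoms bear 0.59 e less charge at the transition state than at the reactant end of the path. Take 100 steps computed alike whose labelled atoms bear over 0.10 e less charge, signs aside, at the transition state: acetonitrile in the conductor-like model lowers the barrier in 30 of them, leaves it about the same in 35 and raises it in 35; this step is among the 35 with about the same barrier; in SMD acetonitrile lowers this step's barrier. A basis as small as def2-SVP describes oxidised sulfur poorly. With the geometries unchanged, a better level, ωB97M-V/def2-TZVP, gives this step a gas-phase barrier of 27.1 kcal/mol.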